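Student: In `C[C@@H:7]1[O:9][CH:5]=[C:3]1c1ccncc1>>C/[CH:7]=[C:3](\c1ccncc1)[CH:5]=[O:9]`, which bonds have to change, and how far along its path does the saddle point of this step lie?

Tutor: Start with the bonds, and read them off the two drawings. One bond has to break: O9-C7, the single bond between the ring oxygen and the ring carbon that bears the methyl group. The other three changes run along bonds that are already there. O9-C5 rises to a double bond, C3-C7 rises to a double bond, and C5-C3 drops to a single bond.

The step drawn here, read from left to right, is a four-electron ring opening of a 2H-oxete.

Now go through the reactant, `C[C@@H:7]1[O:9][CH:5]=[C:3]1c1ccncc1`, atom by atom. Its ring has four atoms, in the order C7, O9, C5, C3, and back to C7. C5 and C3 share the one double bond of that ring. C7 is a stereocentre as drawn: it carries the methyl group and one hydrogen, and it is bonded to O9 and C3. C5 carries one hydrogen and is bonded to O9. C3 carries a pyridine ring, joined through the ring carbon opposite the pyridine nitrogen, and it stands next to both C5 and C7. So the methyl group sits on one end of the breaking bond, and the pyridine ring sits on the carbon bonded to C7.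

With O9-C7 broken, the four atoms of the ring make an open chain that runs C7, C3, C5, O9. That chain has a double bond at each end, C7 to C3 and C5 to O9, and the single bond C5-C3 between them. The product, `C/[CH:7]=[C:3](\c1ccncc1)[CH:5]=[O:9]`, is drawn just so. O9 is now the oxygen of an aldehyde group on C5, which keeps its hydrogen. C3 keeps the pyridine ring and holds the aldehyde group as well. C7 keeps its methyl group and its hydrogen, and it is a stereocentre no longer. The double bond C3-C7 is drawn with a defined geometry. Reactant and product are isomers: every atom on the left stands on the right, and the pyridine ring and the methyl group stay as they are.

Counted from the minimum at the reactant end of the path, the energies are electronic, at B3LYP-D3(BJ)/def2-SVP in the gas phase; how far a bond has come is measured by the share made of its change in Wiberg bond order from end to end of the path. 23.1 kcal/mol is the barrier, -21.7 kcal/mol the reaction energy. The saddle point has O9-C7 at 2.00 Å (bond order 0.50). There the breaking bond has come 48% of its way; in its class, 209 steps computed alike, the median is 48% and eight of ten lie between 45% and 57%: this step lies inside that span. Up to a reaction energy of -27.6 kcal/mol, their median, these steps make up the more downhill half, with saddle points at a median of 48%; the other half at 50%: 2 points apart, the more downhill half the less far along, but step by step the tie is weak (a correlation of +0.23 between reaction energy and progress; under +0.50): in this class the two halves do not part clearly; this step is of the less downhill half. Three classes, computed alike and ordered by their median reaction energies, each with that median and, behind it, the median of how far the bonds have come at its saddle points: 46 steps of the kind a 1,3-dipolar cycloaddition of a nitrile ylide to an alkyne: -91.5 kcal/mol, 16%; this step's own class, 209 steps: -27.6 kcal/mol, 48%; 158 steps of the kind a loss of carbon monoxide from a furan-2,3-dione to an alpha-oxoketene: +18.8 kcal/mol, 69%. Within 9 points of the median of this step's class: there lie eight of ten or more of its steps, and so much a next step of the class has to allow for.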